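`O=[C:7]1[CH2:5][C:1](c2cccc(Cl)c2)=[C:6](C(F)(F)F)[CH2:9][O:2]1`

Look at the groups on the reacting atoms before anything else. C1 carries a chlorophenyl ring, and its neighbour C6 carries the trifluoromethyl group. A double bond joins C1 and C6. C7 is the carbonyl carbon of the lactone, bonded to the ring oxygen O2 and to the methylene carbon C5. O2 is also bonded to a second methylene carbon, C9.

Here is the step as drawn: `O=[C:7]1[CH2:5][C:1](c2cccc(Cl)c2)=[C:6](C(F)(F)F)[CH2:9][O:2]1>>O=[C:7]=[O:2].FC(F)(F)[C:6]([C:1](c1cccc(Cl)c1)=[CH2:5])=[CH2:9]`. As drawn, from left to right, this step is a retro-hetero-Diels-Alder loss of carbon dioxide from a 3,6-dihydro-2-pyranone to a diene.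

What changes? C5-C7 and C9-O2 break. C1-C6 drops to a single bond. C5-C1 rises to a double bond, C6-C9 rises to a double bond, and O2-C7 rises to a double bond.

How high would you expect this climb to be from the structures alone? The forecaster reasoned that both breaking bonds were ordinary single bonds that had to stretch at once, with only partial help from the forming pi bonds. The forecaster expected the aryl group on C1 to help a little through conjugation with the new double bond. The trifluoromethyl group on C6 was thought to give no such help. The forecaster thought that carbon dioxide was a good leaving partner, which should keep the barrier below that of a plain hydrocarbon case.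

And the overall energy? The forecaster reasoned that the lost sigma bonds would be paid for by new pi bonds, among them the strong second bond in carbon dioxide. It expected the diene to gain cross-conjugation with the aryl ring. It expected the step to end uphill in electronic energy.

Now to the calculation. Unless something else is named, an energy here is an electronic energy at ωB97M-V/def2-TZVP on geometries from B3LYP-D3(BJ)/def2-SVP in the gas phase, and a barrier is counted from the reactant at its lowest located minimum.

So how high is the climb? The calculation finds a 44.3 kcal/mol barrier in electronic energy above the reactant at its lowest located minimum at ωB97M-V/def2-TZVP//B3LYP-D3(BJ)/def2-SVP in the gas phase. Concerning that height, the blind forecast of 38.0 kcal/mol for the barrier in electronic energy above the reactant at its lowest located minimum at ωB97M-V/def2-TZVP//B3LYP-D3(BJ)/def2-SVP in the gas phase lies 6.3 kcal/mol under the calculated value.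

From where else can you count? The minimum at the reactant end of the path is a starting point of its own, and from there the path has a 43.8 kcal/mol barrier in electronic energy above the minimum at the reactant end of the path at ωB97M-V/def2-TZVP//B3LYP-D3(BJ)/def2-SVP in the gas phase.

Now keep the geometries and change the level. With the saddle point and the minima on both sides kept as optimised at B3LYP-D3(BJ)/def2-SVP, the barrier in electronic energy above the reactant at its lowest located minimum in the gas phase comes to 38.4 kcal/mol at B3LYP-D3(BJ)/def2-SVP, 45.9 kcal/mol at M06-2X/def2-TZVP, 42.7 kcal/mol at ωB97X-D/6-311+G(d,p), 43.8 kcal/mol at ωB97X-D/def2-TZVP and 44.3 kcal/mol at ωB97M-V/def2-TZVP.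

How far does each move the number? Take them in turn. In electronic energy in the gas phase, the change from B3LYP-D3(BJ)/def2-SVP to M06-2X/def2-TZVP//B3LYP-D3(BJ)/def2-SVP raises the barrier, counted from the reactant at its lowest located minimum, by 7.5 kcal/mol. Next, in electronic energy in the gas phase, the change from B3LYP-D3(BJ)/def2-SVP to ωB97X-D/6-311+G(d,p)//B3LYP-D3(BJ)/def2-SVP raises the barrier, counted from the reactant at its lowest located minimum, by 4.2 kcal/mol. Then, in electronic energy in the gas phase, the change from B3LYP-D3(BJ)/def2-SVP to ωB97X-D/def2-TZVP//B3LYP-D3(BJ)/def2-SVP raises the barrier, counted from the reactant at its lowest located minimum, by 5.3 kcal/mol.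

And a continuum medium? Going from the gas phase to the SMD (solvation model based on density) continuum model of acetonitrile at B3LYP-D3(BJ)/def2-SVP, in electronic energy, moves the barrier, counted from the reactant at its lowest located minimum, by 0.2 kcal/mol, which counts as about the same. For the second medium, going from the gas phase to a conductor-like polarizable continuum model of toluene at B3LYP-D3(BJ)/def2-SVP, in electronic energy, moves the barrier, counted from the reactant at its lowest located minimum, by 0.5 kcal/mol, which counts as about the same. Then, going from the gas phase to the SMD (solvation model based on density) continuum model of toluene at B3LYP-D3(BJ)/def2-SVP, in electronic energy, moves the barrier, counted from the reactant at its lowest located minimum, by 0.4 kcal/mol, which counts as about the same.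

Where does the step lead? The path ends with a reaction energy in electronic energy between the minima at the two ends of the path at ωB97M-V/def2-TZVP//B3LYP-D3(BJ)/def2-SVP in the gas phase that comes to -2.7 kcal/mol. The geometry's own level has a reaction energy in electronic energy between the minima at the two ends of the path at B3LYP-D3(BJ)/def2-SVP in the gas phase that comes to -2.8 kcal/mol. The separated products show a reaction energy in electronic energy between the separate, relaxed molecules of the two sides at ωB97M-V/def2-TZVP//B3LYP-D3(BJ)/def2-SVP in the gas phase that comes to 1.0 kcal/mol. The blind forecast of 8.0 kcal/mol for the reaction energy in electronic energy between the separate, relaxed molecules of the two sides at ωB97M-V/def2-TZVP//B3LYP-D3(BJ)/def2-SVP in the gas phase lies 7.0 kcal/mol over the calculated value.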